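Let us start from what stands on the board. The starting material is `C[c:2]1o[c:1](N)[cH:4][c:8]1N`, a five-membered ring with one oxygen in it. C2 carries the methyl group and sits next to the ring oxygen. C1 sits on the other side of that oxygen and carries an amino group. C8 carries the second amino group and is joined to C2, and C4 is the one ring carbon that still has a hydrogen. Every one of the four reacting carbons is a ring atom, and three of them bear a substituent.

Now the two paths. On both paths the new bond C1-C2 forms across the ring, C1-C4 drops to a single bond, C8-C4 rises to a double bond, and C2-C8 drops to a single bond. The product is bicyclic: a three-membered ring that holds the oxygen, fused to a four-membered ring that holds the remaining double bond. Path 2 is written as `C[c:2]1o[c:1](N)[cH:4][c:8]1N>>C[C:2]12O[C:1]1(N)[CH:4]=[C:8]2N`, with the product drawn without stereodescriptors. Path 1 ends at `C[C@]12O[C@@]1(N)C=C2N`, the same connectivity with descriptors at the two bridgeheads. The bonds are the same, and the paths go by these two names only: they are one and the same reaction, which gives both enantiomers of the product. Any gap between their numbers comes only from the shapes of the structures computed, not from the hand or stereo mark drawn.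

What would one say from the drawings alone? The forecaster reasoned that the substituents are identical on both paths and could not tell them apart. It reasoned that two directly bonded bridgeheads sharing such small rings could only be fused in one way, so that the two descriptors should be locked to each other. The forecaster concluded that the product of path 1 would be one mirror image of a single possible diastereomer, and that the product of path 2 would have to be one of the same two mirror images. Mirror-image transition states should have equal heights, and the forecaster expected that the two barriers would coincide.

Before any energy we fix our convention: the level is ωB97M-V/def2-TZVP//B3LYP-D3(BJ)/def2-SVP in the gas phase and the energies are given in electronic energy, unless something else is named; a barrier is counted from the minimum at the reactant end of the path. On the two barriers, the blind forecast that the two barriers would come out about the same holds: the barrier in electronic energy above the minimum at the reactant end of the path at ωB97M-V/def2-TZVP//B3LYP-D3(BJ)/def2-SVP in the gas phase on path 1, 75.6 kcal/mol, and that on path 2, 75.6 kcal/mol, are about the same.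

We follow each path to its saddle point. Path 2 shows a C1-C2 distance of 1.83 Å at the transition state of path 2, and set beside the other path, C1-C2 at the transition state of path 1, 1.83 Å, and that bond at the transition state of path 2, 1.83 Å, are about the same. As for where the saddle points sit, the transition state is early in both paths. At the far ends of the paths, the reaction energy in electronic energy between the minima at the two ends of the path at ωB97M-V/def2-TZVP//B3LYP-D3(BJ)/def2-SVP in the gas phase on path 1, 56.0 kcal/mol, and that on path 2, 56.0 kcal/mol, are about the same.

Then the gap between them: the barrier in electronic energy above the minimum at the reactant end of the path at ωB97M-V/def2-TZVP//B3LYP-D3(BJ)/def2-SVP in the gas phase of path 2 and that of path 1 lie 0.0 kcal/mol apart, which counts as about the same. For the verdict, path 1 and path 2 are the same reaction, so there is no winner to name.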